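`C/[CH:3]=[CH:1]/[CH2:9][Se@:6](C)=[O:5]`

Five atoms form the ring in which the bonds change, C3, C1, C9, Se6 and O5, in the step `C/[CH:3]=[CH:1]/[CH2:9][Se@:6](C)=[O:5]>>C[C@@H:3]([CH:1]=[CH2:9])[O:5][Se:6]C`. The step drawn here, read from left to right, is a [2,3]-sigmatropic rearrangement of an allylic sulfoxide or selenoxide (the Mislow-Evans type).

Which bonds are at stake? The structures settle that. C9-Se6 breaks and C3-O5 forms. In the same step the C3-C1 double bond drops to a single bond, C1-C9 rises to a double bond, and Se6-O5 drops to a single bond. C3 carries its methyl group on both sides of the arrow, and Se6 keeps its methyl group too.

How high is the barrier to this reorganisation, and what exactly does that number stand for? One saddle point can carry several barriers, all of them correct, so one of them has to be fixed as the reference. Energies are given in electronic energy at ωB97M-V/def2-TZVP//B3LYP-D3(BJ)/def2-SVP in the gas phase, unless something else is named, and a barrier is counted from the reactant at its lowest located minimum. On that footing the calculation arrives at a barrier of 16.2 kcal/mol in electronic energy above the reactant at its lowest located minimum at ωB97M-V/def2-TZVP//B3LYP-D3(BJ)/def2-SVP in the gas phase.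

What becomes of this number when the bare electronic energy gives way to other kinds of energy? With the zero-point term included, the step shows a barrier of 15.6 kcal/mol in electronic energy with zero-point energy above the reactant at its lowest located minimum at ωB97M-V/def2-TZVP//B3LYP-D3(BJ)/def2-SVP in the gas phase. Passing on to enthalpy, the saddle point stands at a barrier of 15.3 kcal/mol in enthalpy above the reactant at its lowest located minimum at ωB97M-V/def2-TZVP//B3LYP-D3(BJ)/def2-SVP in the gas phase. The harmonic free energy comes to a barrier of 16.1 kcal/mol in free energy (harmonic, 1 atm) above the reactant at its lowest located minimum at ωB97M-V/def2-TZVP//B3LYP-D3(BJ)/def2-SVP in the gas phase. With the low modes treated after Grimme, the step has a barrier of 16.0 kcal/mol in free energy (low modes after Grimme, 1 atm) above the reactant at its lowest located minimum at ωB97M-V/def2-TZVP//B3LYP-D3(BJ)/def2-SVP in the gas phase.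

One choice is still open, the standard state. A standard state is the reference concentration or pressure at which each species is taken to be present when its free energy is stated, and for a dissolved species it is a fixed concentration. Harmonic modes on that footing give a barrier of 16.1 kcal/mol in free energy (harmonic, 1 M) above the reactant at its lowest located minimum at ωB97M-V/def2-TZVP//B3LYP-D3(BJ)/def2-SVP in the gas phase. With low modes after Grimme, the step shows a barrier of 16.0 kcal/mol in free energy (low modes after Grimme, 1 M) above the reactant at its lowest located minimum at ωB97M-V/def2-TZVP//B3LYP-D3(BJ)/def2-SVP in the gas phase.

What happens when the geometries stay as they are and only the method changes? With the saddle point and the minima on both sides kept as optimised at B3LYP-D3(BJ)/def2-SVP, the barrier in electronic energy above the reactant at its lowest located minimum in the gas phase comes to 8.6 kcal/mol at B3LYP-D3(BJ)/def2-SVP, 9.4 kcal/mol at B3LYP/6-31G(d), 13.8 kcal/mol at M06-2X/6-31G(d), 17.4 kcal/mol at ωB97X-D/def2-TZVP and 16.2 kcal/mol at ωB97M-V/def2-TZVP.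

How does each of these stand against the level of the geometries themselves? Taking them in turn, going from B3LYP-D3(BJ)/def2-SVP to B3LYP/6-31G(d)//B3LYP-D3(BJ)/def2-SVP, in electronic energy in the gas phase, moves the barrier, counted from the reactant at its lowest located minimum, by 0.8 kcal/mol, which counts as about the same. Next, going from B3LYP-D3(BJ)/def2-SVP to M06-2X/6-31G(d)//B3LYP-D3(BJ)/def2-SVP, in electronic energy in the gas phase, raises the barrier, counted from the reactant at its lowest located minimum, by 5.2 kcal/mol. Then, going from B3LYP-D3(BJ)/def2-SVP to ωB97X-D/def2-TZVP//B3LYP-D3(BJ)/def2-SVP, in electronic energy in the gas phase, raises the barrier, counted from the reactant at its lowest located minimum, by 8.8 kcal/mol.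

And what does a surrounding continuum do to the barrier? Two media were tried, each with two models. For the first medium, going from the gas phase to a conductor-like polarizable continuum model of acetonitrile at B3LYP-D3(BJ)/def2-SVP, in electronic energy, raises the barrier, counted from the reactant at its lowest located minimum, by 3.0 kcal/mol, and going from the gas phase to the SMD (solvation model based on density) continuum model of acetonitrile at B3LYP-D3(BJ)/def2-SVP, in electronic energy, raises the barrier, counted from the reactant at its lowest located minimum, by 3.0 kcal/mol. For the second, going from the gas phase to a conductor-like polarizable continuum model of toluene at B3LYP-D3(BJ)/def2-SVP, in electronic energy, raises the barrier, counted from the reactant at its lowest located minimum, by 1.6 kcal/mol, and going from the gas phase to the SMD (solvation model based on density) continuum model of toluene at B3LYP-D3(BJ)/def2-SVP, in electronic energy, raises the barrier, counted from the reactant at its lowest located minimum, by 1.5 kcal/mol.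

Where does the step lead? The product is `[CH2:9]=[CH:1][C@H:3](C)[O:5][Se:6]C`, with C3 now bonded to O5 and a terminal alkene at the other end of the carbon chain. The step shows a -18.6 kcal/mol reaction energy in electronic energy between the minima at the two ends of the path at B3LYP-D3(BJ)/def2-SVP in the gas phase. The path ends with a -15.7 kcal/mol reaction energy in electronic energy between the minima at the two ends of the path at ωB97M-V/def2-TZVP//B3LYP-D3(BJ)/def2-SVP in the gas phase.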